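What could the forecaster see, and what could it not? It had the structures, the bonds that change, the level and the medium; it had no number of the calculation. The step as drawn is `Fc1cccc(-[c:7]2[cH:10]cc[c:6]([O:3][CH2:2][CH:1]=[CH2:8])[cH:9]2)c1>>Fc1cccc([C:7]2=[CH:10]C=C[C:6](=[O:3])[C@@H:9]2[CH2:8][CH:1]=[CH2:2])c1`. As drawn, from left to right, this step is a Claisen-type [3,3]-sigmatropic rearrangement of an allyl vinyl or allyl aryl ether, sulfide or amine.

What does the drawing itself settle? O3 sits on the ring carbon C6 and carries an allyl chain running C2, C1, C8. C9 is the ring carbon between C6 and C7, and C7 carries the fluorinated phenyl ring. C9-C8 forms and O3-C2 breaks. C6-O3 rises to a double bond, and so does C2-C1, while C1-C8 drops to a single bond. In the ring, C9-C6 and C7-C9 drop to single bonds and C10-C7 rises to a double bond. C9 comes out tetrahedral, holding one hydrogen and the allyl chain. The atoms O3, C2, C1, C8, C9 and C6 make up the six-membered ring of the transition state, in a boat, and C7-C9 lies outside it.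

What can be reasoned from that alone? The forecaster reasoned that the benzene ring was lost on the way to the product, so the step should cost energy. The forecaster judged the boat a less favourable geometry than the chair. It expected the aryl group beside C9 to stand in the way of the incoming allyl end, and that should add to the barrier. The forecaster expected the loss of the ring to make bond formation trail bond breaking. It expected C9-C8 to remain the longer of the two bonds at the transition state. The forecaster concluded that both bonds would stand roughly midway through their change, so the transition state should be central.

What do the two ends of the path cost? Unless something else is named, an energy here is an electronic energy at B3LYP-D3(BJ)/def2-TZVP on geometries from B3LYP-D3(BJ)/def2-SVP in the gas phase, and a barrier is counted from the minimum at the reactant end of the path. The step comes out with a reaction energy in electronic energy between the minima at the two ends of the path at B3LYP-D3(BJ)/def2-TZVP//B3LYP-D3(BJ)/def2-SVP in the gas phase that comes to 9.5 kcal/mol. How high is the climb itself? The calculation gives a barrier in electronic energy above the minimum at the reactant end of the path at B3LYP-D3(BJ)/def2-TZVP//B3LYP-D3(BJ)/def2-SVP in the gas phase that comes to 34.6 kcal/mol. The blind forecast of 38.0 kcal/mol for the barrier in electronic energy above the minimum at the reactant end of the path at B3LYP-D3(BJ)/def2-TZVP//B3LYP-D3(BJ)/def2-SVP in the gas phase was 3.4 kcal/mol too high.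

What do the two bonds look like at the top of that climb? For the carbon-oxygen bond, the path opens with O3-C2 at 1.42 Å at the reactant end of the path and reaches O3-C2 at 2.18 Å at the transition state. The forecast of 2.15 Å for O3-C2 was 0.03 Å too short, which counts as a hit. For the carbon-carbon bond, the path closes with C9-C8 at 1.57 Å at the product end of the path and passes through C9-C8 at 2.26 Å at the transition state. The forecast of 2.25 Å for C9-C8 was 0.01 Å too short, which counts as a hit.

Lengths are one measure; what about the electrons? Bond orders are Wiberg bond orders in the IAO basis and charges are IAO charges, at B3LYP-D3(BJ)/def2-SVP. At oxygen the path opens with a charge of -0.33 e on O3 at the reactant end of the path and reaches a charge of -0.46 e on O3 at the transition state. At the carbon on the other side of the breaking bond, the path opens with a charge of -0.04 e on C2 at the reactant end of the path and reaches a charge of -0.16 e on C2 at the transition state.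

What of the bonds that are drawn as changing only in order? The optimised structure has a C6-O3 bond order of 1.46 and a C2-C1 bond order of 1.53, alongside a C1-C8 bond order of 1.43. Inside the six-carbon ring stand a C9-C6 bond order of 1.18, a C7-C9 bond order of 1.24 and a C10-C7 bond order of 1.50.

Where, then, does the transition state stand on the path? C9-C8 stands at 36% of its change in bond order, and O3-C2 stands at 72% of its change in bond order. Set side by side, at the transition state, C9-C8 is less advanced than O3-C2. As for the sequence, along the path O3-C2 changes before C9-C8, and along the path the bonds change in one stage. The two forming and breaking bonds have made 55% of their change in bond order on average at the transition state, with a synchronicity of 0.67 at the transition state. The blind forecast that the transition state would be central holds: the transition state is central. B3LYP-D3(BJ)/def2-TZVP puts this step's barrier too low: on the same geometries ωB97M-V/def2-TZVP gives 43.8 kcal/mol.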